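`[C-:6]#[O+:4].C/N=[C:3](/N)[N:2](C)O`

Which bonds have to be made and broken? C6-C3, N2-C6 and N2-C3, as you can read from this reaction: `[C-:6]#[O+:4].C/N=[C:3](/N)[N:2](C)O>>C/N=[C:3](/N)[C:6](=[O:4])[N:2](C)O`. The bonds that change in this step: a carbon-carbon bond forms, a carbon-nitrogen bond forms, a carbon-nitrogen bond breaks and a carbon-oxygen triple bond becomes a double bond; the members of its class, steps that start from two molecules, drawn from a public data set and recomputed here, share this pattern. The sorting looks at the changing bonds and at which of them share an atom, at nothing beyond in the molecules; the members hold up to 10 non-hydrogen atoms.

What are the two molecules? The small one is carbon monoxide, with C6 bound to O4 by a triple bond, a formal negative charge on C6 and a formal positive charge on O4. The other is a substituted guanidine. Its central carbon, C3, carries three nitrogens: N2, an amino nitrogen with two hydrogens, and a nitrogen that is double-bonded to C3 and bears a methyl group. Beside its bond to C3, N2 carries a methyl group and a hydroxyl group. You will find no charge on C3 or N2 as drawn. Where does the new carbon end up? Right between C3 and N2. In the product C6 is a carbonyl carbon with C3 on one side and N2 on the other, N2 is an amide nitrogen, and the formal charges are gone. And what does the saddle point look like? Three of the four labelled atoms form a ring there, and the fourth lies outside it.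

The geometries come from B3LYP-D3(BJ)/def2-SVP; the barriers, electronic energies in the gas phase, count from the separated molecules. This step's barrier reads 50.6 kcal/mol at B3LYP-D3(BJ)/def2-SVP and 62.1 kcal/mol at ωB97M-V/def2-TZVP, a move by +11.5 kcal/mol. In its class, 68 steps computed alike, the same change comes to +8.7 kcal/mol in the median and to between +6.4 kcal/mol and +11.5 kcal/mol in eight of ten: this step lies at the upper edge of that span. For a next step of this class computed alike, add the class's median to its barrier at B3LYP-D3(BJ)/def2-SVP and allow 2.8 kcal/mol either way for the barrier at ωB97M-V/def2-TZVP: in the class itself that held for eight of ten or more of the steps. With nothing added this step's barriers at B3LYP-D3(BJ)/def2-SVP and at ωB97M-V/def2-TZVP lie 11.5 kcal/mol apart; with the median added the sum reads 59.3 kcal/mol and misses by 2.8 kcal/mol: within the allowance. The 68 steps counted include this step.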